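`CC(=O)/[CH:3]=[N+:1](/C)[O-:4].N#CC[CH:2]=[CH2:6]>>CC(=O)[C@@H:3]1[N:1](C)[O:4][C@H:2](CC#N)[CH2:6]1`

`CC(=O)/[CH:3]=[N+:1](/C)[O-:4].FC(F)(F)C(F)(F)[CH:2]=[CH2:6]>>CC(=O)[C@H:3]1[N:1](C)[O:4][C@@H:2](C(F)(F)C(F)(F)F)[CH2:6]1`

The pair shown is made of two reactions of a single class: each time, from left to right as drawn, a 1,3-dipolar cycloaddition of a nitrone to an alkene.

The cyanomethyl member and the pentafluoroethyl member share one nitrone, `CC(=O)/[CH:3]=[N+:1](/C)[O-:4]`: C3 carries an acetyl group and is double-bonded to N1, N1 carries a methyl group and a positive charge, and O4 on N1 carries a negative charge. Each left-hand side pairs this nitrone with a terminal alkene, in which C2 is double-bonded to C6 and C6 is a methylene end. Each right-hand side is one molecule, with a five-membered ring made up of C3, N1, O4, C2 and C6.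

Two bonds form in both members: C3-C6 joins the nitrone carbon to the methylene end, and O4-C2 joins the nitrone oxygen to the alkene carbon that bears the group. C3-N1 drops to a single bond, and C6-C2 drops to a single bond. The two formal charges are gone on the right-hand side.

The one group that changes is the group on C2. In the cyanomethyl member it is a methylene carbon bearing a cyano group. In the pentafluoroethyl member it is a carbon with two fluorines, joined to a carbon with three. On both sides this group stands directly on C2, an atom whose bonds change: C2 is an alkene carbon on the left and the ring carbon bonded to O4 on the right.

Right-hand side less left-hand side, taken between the separate, relaxed molecules of the two sides: that is either member's reaction energy; the reaction energies compared come from the single level B3LYP-D3(BJ)/def2-SVP, for the gas phase; neither kind of energy has structures of its own: structures and harmonic frequencies are those of B3LYP-D3(BJ)/def2-SVP; two reaction energies within 1.0 kcal/mol of each other are too close to call; otherwise the more negative one is named as the lower; each free energy is that of ideal gases at 1 atm and 298.15 K; a product that is one molecule has less free motion than the two reactants had, and only the free energy counts that loss of entropy.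

The cyanomethyl member's reaction energy in electronic energy amounts to -30.8 kcal/mol, the pentafluoroethyl member's to -30.1 kcal/mol: a difference of 0.7 kcal/mol, too close to call.

In free energy the reaction energy of the cyanomethyl member is -13.9 kcal/mol and that of the pentafluoroethyl member -12.2 kcal/mol; the difference comes to 1.7 kcal/mol, and the lower value belongs to the cyanomethyl member.

On paper, the pentafluoroethyl member's reaction forwards and the cyanomethyl member's backwards add up to an exchange, whose energy is the pentafluoroethyl member's reaction energy less the cyanomethyl member's.

The shifts from electronic energy to free energy are +16.9 kcal/mol (the cyanomethyl member) and +17.9 kcal/mol (the pentafluoroethyl member): the difference goes from +0.7 kcal/mol to +1.7 kcal/mol, a change of 1.0 kcal/mol.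

For this class the count runs over 286 pairs, which draw on 353 reactions: the median sizes are 17.5 kcal/mol for the shift of a reaction energy and 0.5 kcal/mol for the change of a difference; in eight pairs out of ten the change stays at 1.0 kcal/mol or less; of 195 pairs with a lower member in electronic energy, that member is still the lower in free energy in 174, the other one in none, and the call is too close in 21; this pair is one of the pairs counted for the class.

Given a further pair from this class, carry the difference in electronic energy over unchanged; eight times out of ten the difference in free energy lies within 1.0 kcal/mol of that; the lower member stays the lower in 174 of 195 pairs that can be ranked; for a single reaction energy the median shift is 17.5 kcal/mol: at least twice a difference's 0.5 kcal/mol; what is measured is the change of the kind of energy, not the error of the harmonic treatment.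

In this pair the difference changes by 1.0 kcal/mol, within the rule's 1.0 kcal/mol; and a ranking is possible in free energy (the cyanomethyl member lower) but not in electronic energy.

How often such an estimate holds was counted on some computed cases of the class; for further cases it may hold less often.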